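What sits on the reacting atoms? The reaction as drawn is `C[CH:1]=[N+:7]=[N-:5].C[C:4](C)=[CH:9]C1OCCO1>>C[C@H:1]1[N:7]=[N:5][C@@H:9](C2OCCO2)[C:4]1(C)C`. C1 carries a methyl group and a hydrogen and is bonded to N7, with N5 at the end of the chain. C4 carries two methyl groups. C9 carries one hydrogen and a ring with two oxygen atoms. Two bonds form, C1-C4 and N5-C9, and a ring closes through C1, N7, N5, C9 and C4. C4-C9 drops to a single bond, and so does C1-N7.

The step drawn here, read from left to right, is a 1,3-dipolar cycloaddition of a diazo compound to an alkene.

What should the climb be, from the structures alone? The forecaster reasoned that the pairing of these partners would be poor, with an alkene too electron-rich to accept density from the dipole. The forecaster expected methyl groups meeting at the new C1-C4 bond to push the barrier up and to erode some of the energy released. The forecaster argued that pi bonds traded for sigma bonds would still leave the step strongly downhill. It thought the new quaternary carbon would limit that release.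

A number needs its terms first: unless the sentence names something else, read every energy as electronic energy at ωB97M-V/def2-TZVP on geometries from B3LYP-D3(BJ)/def2-SVP in the gas phase and every barrier as measured from the separated molecules. How high is the saddle point? The calculation gives a barrier that comes to 15.7 kcal/mol above the separated molecules, in electronic energy at ωB97M-V/def2-TZVP//B3LYP-D3(BJ)/def2-SVP in the gas phase. The blind forecast of 21.0 kcal/mol for the barrier in electronic energy above the separated molecules at ωB97M-V/def2-TZVP//B3LYP-D3(BJ)/def2-SVP in the gas phase turned out 5.3 kcal/mol too high.

Is that number the barrier, or one of several? Next comes a barrier that comes to 17.6 kcal/mol above the separated molecules, in electronic energy with zero-point energy at ωB97M-V/def2-TZVP//B3LYP-D3(BJ)/def2-SVP in the gas phase. The enthalpy of activation is the heat content of the saddle point minus that of the starting molecules, with vibrational, rotational and translational energy and the pressure-volume term included. Its value here is a barrier that comes to 16.5 kcal/mol above the separated molecules, in enthalpy at ωB97M-V/def2-TZVP//B3LYP-D3(BJ)/def2-SVP in the gas phase.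

Free energy asks for two further choices, the treatment of low modes and the standard state. Its first form is a barrier that comes to 32.3 kcal/mol above the separated molecules, in free energy (harmonic, 1 atm) at ωB97M-V/def2-TZVP//B3LYP-D3(BJ)/def2-SVP in the gas phase. The low-mode choice brings a barrier that comes to 32.0 kcal/mol above the separated molecules, in free energy (low modes after Grimme, 1 atm) at ωB97M-V/def2-TZVP//B3LYP-D3(BJ)/def2-SVP in the gas phase. The standard-state choice brings a barrier that comes to 30.5 kcal/mol above the separated molecules, in free energy (harmonic, 1 M) at ωB97M-V/def2-TZVP//B3LYP-D3(BJ)/def2-SVP in the gas phase. Both choices at once give a barrier that comes to 30.1 kcal/mol above the separated molecules, in free energy (low modes after Grimme, 1 M) at ωB97M-V/def2-TZVP//B3LYP-D3(BJ)/def2-SVP in the gas phase.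

From where is all this counted? The calculation also has a barrier that comes to 21.5 kcal/mol above the complex of the two partners, in electronic energy at ωB97M-V/def2-TZVP//B3LYP-D3(BJ)/def2-SVP in the gas phase. The same zero yields a barrier that comes to 24.4 kcal/mol above the complex of the two partners, in free energy (low modes after Grimme, 1 M) at ωB97M-V/def2-TZVP//B3LYP-D3(BJ)/def2-SVP in the gas phase.

How far apart do the two zeros lie? Counted from the complex of the two partners the barrier in electronic energy at B3LYP-D3(BJ)/def2-SVP in the gas phase is 8.8 kcal/mol higher than counted from the separated molecules. One caution: in a basis of this size each partner borrows the other's basis functions once the two are close, which lowers the complex and the transition state by a few kcal/mol against the separated molecules (basis-set superposition).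

Where does the step lead? The two sides show a -41.2 kcal/mol reaction energy between the separate, relaxed molecules of the two sides, in electronic energy at ωB97M-V/def2-TZVP//B3LYP-D3(BJ)/def2-SVP in the gas phase. The blind forecast of -30.0 kcal/mol for the reaction energy in electronic energy between the separate, relaxed molecules of the two sides at ωB97M-V/def2-TZVP//B3LYP-D3(BJ)/def2-SVP in the gas phase turned out 11.2 kcal/mol too high. The path has a -35.4 kcal/mol reaction energy between the minima at the two ends of the path, in electronic energy at ωB97M-V/def2-TZVP//B3LYP-D3(BJ)/def2-SVP in the gas phase. The step has a -27.6 kcal/mol reaction energy between the minima at the two ends of the path, in electronic energy at B3LYP-D3(BJ)/def2-SVP in the gas phase.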